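Notes to self on the allyl bromide plus tert-butoxide step, `CC(C)(C)[O-:9].C=C[CH2:5][Br:8]>>C=C[CH2:5][O:9]C(C)(C)C.[Br-:8]`.

Start with what is drawn. The nucleophile `CC(C)(C)[O-:9]` carries its formal negative charge on O9, and O9 sits on a carbon that bears three methyl groups. The other partner, `C=C[CH2:5][Br:8]`, has C5 as a methylene carbon: two hydrogens, the bromine Br8, and a vinyl group as its one carbon neighbour. So C5 is a primary carbon and an allylic one. In the products, `C=C[CH2:5][O:9]C(C)(C)C` has O9 attached to C5 with the vinyl group untouched, and `[Br-:8]` leaves as the free anion. The formal charge therefore moves from oxygen to bromine.

Two bonds change. O9-C5 forms. C5-Br8 breaks. Nothing else in the drawing changes; the double bond stays where it was, so this is substitution directly at C5.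

Questions to carry along the path. Does the whole thing happen in a single pass over a single saddle point, or is there a stop on the way? Where on the path does the transition state lie? How high is the barrier? How long are the two changing bonds at the top, and where do they stand at the product end?

Conventions before any number. On bonding, by bond order is meant the Wiberg bond order in the IAO basis, by charge the IAO charge. On energies, unless something else is named, an energy here is an electronic energy at B3LYP-D3(BJ)/ma-def2-SVP (with p functions on hydrogen) in a conductor-like polarizable continuum model of acetonitrile, and a barrier is counted from the complex of the two partners; the geometries were optimised in that medium too.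

Shape of the path: the path runs in one stage.

Now the top of the climb. What to look at there is the distance from O9 to C5 on one side of the carbon and the distance from C5 to Br8 on the other, each with its bond order. In the calculation, at 22% of the stretch of the path in which the bonds change the electronic energy at B3LYP-D3(BJ)/ma-def2-SVP (with p functions on hydrogen) in a conductor-like polarizable continuum model of acetonitrile is 6.1 kcal/mol above the complex of the two partners, with O9-C5 at 2.51 Å (bond order 0.17), C5-Br8 at 2.28 Å (0.62). As for the position of this point, judged by how far the bond changes have come, the transition state is early.

The height itself comes out as a 6.1 kcal/mol barrier in electronic energy above the complex of the two partners at B3LYP-D3(BJ)/ma-def2-SVP (with p functions on hydrogen) in a conductor-like polarizable continuum model of acetonitrile. A single-point energy on the same geometries gives a 9.1 kcal/mol barrier in electronic energy above the complex of the two partners at ωB97M-V/def2-TZVP//B3LYP-D3(BJ)/ma-def2-SVP (with p functions on hydrogen) in a conductor-like polarizable continuum model of acetonitrile.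

How do the two bond changes spread over the path? For the bond to bromine, C5-Br8 is half changed at 35% of the stretch of the path in which the bonds change. For the bond to oxygen, O9-C5 is half changed at 55% of that stretch.

Then on to the product end. The things to check there are whether O9 now stands at a normal single-bond distance from C5, what bond order remains to Br8, and where the energy has gone relative to the starting complex. The computed path ends like this: at 99% of the stretch of the path in which the bonds change the electronic energy at B3LYP-D3(BJ)/ma-def2-SVP (with p functions on hydrogen) in a conductor-like polarizable continuum model of acetonitrile is 34.5 kcal/mol below the complex of the two partners, with O9-C5 at 1.55 Å (bond order 0.88), C5-Br8 at 3.06 Å (0.03).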